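I start with what is drawn: `O=[C:9]=[CH:4]/[CH:5]=[CH:6]\[CH:1]=[CH:7]/C(F)(F)F>>O=[C:9]1[CH:4]=[CH:5][CH:6]=[CH:1][C@@H:7]1C(F)(F)F`. The trifluoromethyl group sits on C7, at one end of the chain. C7 also carries one hydrogen and is joined to C1. At the other end stands C9, the central carbon of the ketene. It carries no hydrogen, only its oxygen and C4. Between these two ends run C4, C5, C6 and C1. So C7 is the substituted carbon that has to reach C9.

The step drawn here, read from left to right, is a six-electron ring closure of a dienylketene to a cyclohexa-2,4-dienone.

Now I list the bonds. C9-C7 forms. That is the one new bond, and it closes a ring of six carbons. No bond breaks. C4-C5 rises to a double bond, and so does C6-C1. C9-C4 drops to a single bond. C5-C6 does the same, and so does C1-C7. Six bonds change, then. I have my questions. How long is the new bond at the saddle point? How far has it come? What have the other five bonds done by then? Does charge shift on its two end atoms? Where on the path does the saddle point lie? How high is it?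

I take the new bond. The optimised saddle point has C9-C7 at 2.31 Å at the transition state, against C9-C7 at 1.55 Å at the product end of the path.

To judge progress I need bond orders. The bond orders are of Wiberg's kind, in the IAO basis and the charges are IAO charges, at B3LYP-D3(BJ)/def2-SVP. The forming bond shows a C9-C7 bond order of 0.26 at the transition state. C9-C7 stands at 27% of its change in bond order.

Next, the two bonds that end as double bonds. The saddle point has a C4-C5 bond order of 1.31 and a C6-C1 bond order of 1.32. Then the three bonds that end as single bonds. Here the calculation has a C9-C4 bond order of 1.44, a C5-C6 bond order of 1.50 and a C1-C7 bond order of 1.50.

What about charge at the two ends of the new bond? The calculation assigns a charge of 0.45 e on C9 at the reactant end of the path, then a charge of 0.41 e on C9 at the transition state. Beside them stand a charge of -0.21 e on C7 at the reactant end of the path and a charge of -0.27 e on C7 at the transition state.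

Where does all this place the saddle point between reactant and product? The saddle point is early. How many stages does the path have? The path runs in one stage.

That leaves the energy. Energies are given in electronic energy at ωB97M-V/def2-TZVP//B3LYP-D3(BJ)/def2-SVP in the gas phase, unless something else is named, and a barrier is counted from the minimum at the reactant end of the path. How high is the climb to the saddle point? The calculation gives a barrier of 16.8 kcal/mol in electronic energy above the minimum at the reactant end of the path at ωB97M-V/def2-TZVP//B3LYP-D3(BJ)/def2-SVP in the gas phase. And where does the step end? Beyond the saddle point comes a reaction energy in electronic energy between the minima at the two ends of the path at ωB97M-V/def2-TZVP//B3LYP-D3(BJ)/def2-SVP in the gas phase that comes to -28.4 kcal/mol.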